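`C[BH-:4](C)[N+:3](c1ccoc1)=[C:6](C)C>>C[B:4](C)[N:3](c1ccoc1)[CH:6](C)C`

`COC[N+:3]([BH-:4](C)C)=[C:6](C)C>>COC[N:3]([B:4](C)C)[CH:6](C)C`

Read from left to right, both reactions drawn here are of one class: each is a hydride shift from boron to carbon in the Lewis adduct of a borane and an imine.

The single change between the two structures is the group on N3: the 3-furyl member carries a furan ring there, bonded through a ring carbon, and the methoxymethyl member carries an open chain, a methylene carbon bearing a methoxy group. The furan ring has five atoms, one of them oxygen. Everything else is drawn alike. Each reactant is dimethylborane bound to the nitrogen of an imine of acetone: B4 holds two methyl groups, H4 and N3, with a formal minus charge, and N3 holds a formal plus charge and a double bond to C6, which bears two methyl groups. In both reactions the B4-H4 bond breaks, the new H4-C6 bond forms, and the C6-N3 double bond drops to a single bond. The changed group stands on N3, an atom that neither gives up nor takes H4, next to both B4 and C6, which do. Each product is a neutral aminoborane: N3 holds the dimethylboryl group at B4, an isopropyl group built around C6, and the group of its member, and B4 has three bonds.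

Either member's barrier starts from the reactant at its lowest located minimum; the numbers compared are electronic energies in the gas phase; no structure is optimised anew for either level: the geometries are those of B3LYP-D3(BJ)/def2-SVP; a gap is called only where it is larger than 1.0 kcal/mol.

At B3LYP-D3(BJ)/def2-SVP one finds a barrier of 24.2 kcal/mol for the 3-furyl member and of 23.9 kcal/mol for the methoxymethyl member; at 0.3 kcal/mol apart the two are too close to call.

The barriers at ωB97M-V/def2-TZVP are 25.4 kcal/mol for the 3-furyl member and 23.8 kcal/mol for the methoxymethyl member; the methoxymethyl member's is the lower by 1.6 kcal/mol.

From B3LYP-D3(BJ)/def2-SVP to ωB97M-V/def2-TZVP the 3-furyl member's barrier moves by +1.2 kcal/mol and the methoxymethyl member's by -0.1 kcal/mol; the gap between the two, counted as the methoxymethyl member's barrier less the 3-furyl member's, changes from -0.3 kcal/mol to -1.6 kcal/mol, by 1.3 kcal/mol.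

Taking the counted pairs of the class together, 115 pairs of 80 reactions, by size, the median move is 0.7 kcal/mol for a barrier and 0.8 kcal/mol for a gap, and eight gaps of ten move by 1.5 kcal/mol or less; where the gap is called at B3LYP-D3(BJ)/def2-SVP, in 75 pairs, the order holds at ωB97M-V/def2-TZVP in 65, turns in none and is too close to call in 10; this pair is among those counted.

When a further pair of the class is taken up, the gap at B3LYP-D3(BJ)/def2-SVP stands for the gap at ωB97M-V/def2-TZVP, give or take 1.5 kcal/mol in eight cases of ten; a barrier by itself moves by 0.7 kcal/mol in the median, no further than a gap (0.8 kcal/mol); the 1.5 kcal/mol comes from the spread of the gaps' moves and holds nothing of the error of either level.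

This pair's gap moves by 1.3 kcal/mol, within the 1.5 kcal/mol that eight of ten keep; too close to call at B3LYP-D3(BJ)/def2-SVP, the pair's order is called at ωB97M-V/def2-TZVP: the methoxymethyl member has the lower barrier.

How often such an estimate holds was counted on some computed cases of the class; for further cases it may hold less often.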